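Let us start with the drawing, `C[C:1](C[C:8](O)=[O:6])=[C:3]=O>>C[C@@:1]12C[C@:8]1(O)[O:6][C:3]2=O`. What sits on the reacting atoms? C1 carries a methyl group and a methylene group, and it is doubly bonded to C3, which in turn is doubly bonded to an oxygen atom outside the set of reacting atoms. The methylene group links C1 to C8. C8 is the carbon of a carboxylic acid group: it bears a hydroxyl group and the doubly bonded O6.

Which bonds have to change to reach `C[C@@:1]12C[C@:8]1(O)[O:6][C:3]2=O`? Two bonds are new. C8-C1 forms, and you can see that C1, the methylene carbon and C8 then make a ring of three carbons. C3-O6 forms as well. Meanwhile C1-C3 drops to a single bond, and C8-O6 drops to a single bond too. The hydroxyl group stays on C8, the methyl group stays on C1, and C3 keeps its outer oxygen. At the saddle point the reacting atoms C1, C3, O6 and C8 form a ring of four atoms.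

Now to the energies, and you need the convention at once: barriers are counted from the minimum at the reactant end of the path; unless something else is named they are given in electronic energy, in the gas phase, at B3LYP-D3(BJ)/def2-SVP. The saddle point and the minima on both sides were optimised at that level, and every other level is a single point on those geometries. So here are the questions. How high is the climb from `CC(=C=O)CC(=O)O` to the saddle point? How does the number move when the dispersion term is left away, and how when functional and basis set are both exchanged?

Take the geometry's own level as the start: the calculation gives a barrier of 40.1 kcal/mol in electronic energy above the minimum at the reactant end of the path at B3LYP-D3(BJ)/def2-SVP in the gas phase. What comes out with the same functional and basis set but with the dispersion term left away? The calculation gives a barrier of 39.7 kcal/mol in electronic energy above the minimum at the reactant end of the path at B3LYP/def2-SVP//B3LYP-D3(BJ)/def2-SVP in the gas phase. And with the other functional and the other basis set? There the calculation gives a barrier of 39.4 kcal/mol in electronic energy above the minimum at the reactant end of the path at M06-2X/def2-TZVP//B3LYP-D3(BJ)/def2-SVP in the gas phase.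

Where does the path end? At the geometry's own level the calculation gives a reaction energy of 30.2 kcal/mol in electronic energy between the minima at the two ends of the path at B3LYP-D3(BJ)/def2-SVP in the gas phase. The second level gives a reaction energy of 30.0 kcal/mol in electronic energy between the minima at the two ends of the path at B3LYP/def2-SVP//B3LYP-D3(BJ)/def2-SVP in the gas phase. The third gives a reaction energy of 26.1 kcal/mol in electronic energy between the minima at the two ends of the path at M06-2X/def2-TZVP//B3LYP-D3(BJ)/def2-SVP in the gas phase.

Now the shifts of the barrier, in the same order of levels. According to the calculation, going from B3LYP-D3(BJ)/def2-SVP to B3LYP/def2-SVP//B3LYP-D3(BJ)/def2-SVP, in electronic energy in the gas phase, moves the barrier, counted from the minimum at the reactant end of the path, by 0.4 kcal/mol, which counts as about the same. For the remaining level, going from B3LYP-D3(BJ)/def2-SVP to M06-2X/def2-TZVP//B3LYP-D3(BJ)/def2-SVP, in electronic energy in the gas phase, moves the barrier, counted from the minimum at the reactant end of the path, by 0.8 kcal/mol, which counts as about the same.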